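How high is the barrier for `C[NH:3][N:1](C)[NH2:6].NC[CH:4]=[CH2:8]>>[H]/[N:6]=[N:1]\C.C[NH:3][CH:4](CN)[CH3:8]`, and what does its transition state look like?

Let us start where the forecaster started, with nothing but the two structures. The forecaster pictured one cyclic transfer across the alkene, with a hydrogen and the methylamino nitrogen delivered at once. To follow that thought we need names for the molecules: partner A is `C[NH:3][N:1](C)[NH2:6]`, which bears N1, N3, N6 and H6, and partner B is `[CH2:8]=[CH:4]CN`, which bears C4 and C8. In partner A, N1 carries a methyl group and is bonded to both N3 and N6. N3 carries a methyl group of its own, and H6 stands on N6. In partner B, C8 is the methylene end of the double bond, and C4 carries the aminomethyl group. Reading the two sides of the reaction, two bonds form, C8-H6 and C4-N3, and two break, N6-H6 and N1-N3. N1-N6 rises to a double bond, and C4-C8 drops to a single bond.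

The forecaster reasoned that a nitrogen travelling along with a hydrogen would make the cycle more demanding than a simple double hydrogen transfer. The forecaster inferred its barrier from that comparison. The forecaster expected C4-N3 to be still long at the transition state. N1-N3 should be stretched beyond its normal single-bond length, but it should not yet be severed. The forecaster assumed that bond formation and bond breaking would both stand roughly midway, and it concluded that the transition state would be central.

Now let us open the calculation and begin with the shape of the saddle point. There the reacting atoms form a ring of six atoms. In the calculation the path has a single stage, and the saddle point has a single imaginary frequency of 689i cm-1. The motion in that mode is shared out among the four bonds. C8-H6 makes up 61% of the stretching of the four forming and breaking bonds in the imaginary mode, and N6-H6 makes up 24% of the stretching of the four forming and breaking bonds in the imaginary mode. N1-N3 makes up 10% of the stretching of the four forming and breaking bonds in the imaginary mode, and C4-N3 makes up 5% of the stretching of the four forming and breaking bonds in the imaginary mode.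

Next, take the new bond to nitrogen. The optimised structures have C4-N3 measuring 1.46 Å at the product end of the path and C4-N3 measuring 1.60 Å at the transition state. The forecast of 2.05 Å for C4-N3 was 0.45 Å too long. Now look at the bond that N3 gives up. The path has N1-N3 measuring 1.42 Å at the reactant end of the path and N1-N3 measuring 1.69 Å at the transition state. The forecast of 1.85 Å for N1-N3 was 0.16 Å too long. The hydrogen in transit deserves a look as well. On the side it leaves, the path has N6-H6 measuring 1.02 Å at the reactant end of the path and N6-H6 measuring 1.14 Å at the transition state. On the side it reaches, the path has C8-H6 measuring 1.68 Å and C8-H6 measuring 1.10 Å at the product end of the path.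

Lengths alone leave open how far each bond has come, so we need one more yardstick: by bond order is meant the Wiberg bond order in the IAO basis, by charge the IAO charge, at B3LYP-D3(BJ)/def2-SVP. The saddle point carries a C4-N3 bond order of 0.78 at the transition state and an N1-N3 bond order of 0.70. C4-N3 stands at 78% of its change in bond order, and N1-N3 stands at 30% of its change in bond order. For the two bonds to H6, C8-H6 stands at 29% of its change in bond order, and N6-H6 stands at 31% of its change in bond order. On average the four forming and breaking bonds stand at 42% of their change in bond order, and the four bonds have a synchronicity of 0.71 at the transition state. The blind forecast that the transition state would be central holds: the transition state is central. As for the sequence, along the path C4-N3 changes before C8-H6, and along the path N1-N3 lags behind C4-N3. The hydrogen's two bonds form a pair of their own: along the path N6-H6 and C8-H6 change together. The bonds that change in order stand as follows: the saddle point has an N1-N6 bond order of 1.25 at the transition state and a C4-C8 bond order of 1.15.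

Charge moves between the partners as well. Partner A has given up 0.34 e of charge at the transition state, and partner B has taken up 0.34 e of charge at the transition state. On the atom that receives the hydrogen, the path has a charge of -0.30 e on C8 at the reactant end of the path and a charge of -0.65 e on C8 at the transition state. On the nitrogen that moves, the path has a charge of -0.32 e on N3 at the reactant end of the path and a charge of -0.11 e on N3 at the transition state.

That leaves the energies, and they need one convention: barriers are counted from the separated molecules; unless something else is named they are given in electronic energy, in the gas phase, at M06-2X/def2-TZVP//B3LYP-D3(BJ)/def2-SVP. Among the frontier orbitals of the two partners, the gap from the HOMO of partner A to the LUMO of partner B at B3LYP-D3(BJ)/def2-SVP, 5.9 eV, is smaller than the gap from the HOMO of partner B to the LUMO of partner A at B3LYP-D3(BJ)/def2-SVP, 7.6 eV. Reaching the saddle point asks both molecules to change shape, and the electronic distortion energy of partner A at B3LYP-D3(BJ)/def2-SVP in the gas phase, 25.8 kcal/mol, is smaller than that of partner B, 39.5 kcal/mol. Beside those costs stands an electronic interaction energy of -20.3 kcal/mol between the two distorted partners at the transition state at B3LYP-D3(BJ)/def2-SVP in the gas phase. Over the whole step the calculation arrives at a reaction energy in electronic energy between the separate, relaxed molecules of the two sides at M06-2X/def2-TZVP//B3LYP-D3(BJ)/def2-SVP in the gas phase that comes to -19.4 kcal/mol. Now for the height of the pass itself. With the saddle point and the minima on both sides kept as optimised at B3LYP-D3(BJ)/def2-SVP, the barrier in electronic energy above the separated molecules in the gas phase comes to 45.1 kcal/mol at B3LYP-D3(BJ)/def2-SVP, 50.9 kcal/mol at ωB97M-V/def2-TZVP and 51.2 kcal/mol at M06-2X/def2-TZVP. The blind forecast of 32.0 kcal/mol for the barrier in electronic energy above the separated molecules at M06-2X/def2-TZVP//B3LYP-D3(BJ)/def2-SVP in the gas phase was 19.2 kcal/mol too low.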